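A: Take the step `COCc1ccc([N:7]2[CH2:6][C:4]2(C#N)C#N)cc1>>COCc1ccc([N+:7](=[CH2:6])[C-:4](C#N)C#N)cc1`. C4 carries two cyano groups and no hydrogen, C6 is a plain methylene with two hydrogens, and N7 carries an aryl ring with a methoxymethyl group para to the nitrogen.

B: How are those three atoms joined on the left side?

A: They form a three-membered ring of one nitrogen and two carbons.

B: And on the right?

A: That ring is gone. C4 and C6 no longer share a bond, N7 is still bonded to both, and the line from N7 to C6 is drawn double.

B: So the bond that breaks is the one between the two ring carbons, and the nitrogen ends up in the middle of an open chain.

A: Yes. C4-C6 breaks, and N7-C6 rises to a double bond.

B: Count the rings on each side.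

A: The left side has two, the three-membered ring and the benzene ring. The right side keeps the benzene ring alone.

B: What about formal charges?

A: The reactant has none. The product is drawn with a positive charge on N7 and a negative charge on C4, so both signs stand in one neutral molecule.

B: What does each end of the chain hold on the right?

A: C4 holds its two cyano groups and N7. C6 holds its two hydrogens and N7, through the double bond.

B: Does the aryl group take part in any bond that changes?

A: It does not. The bond from N7 to the aryl ring and the whole methoxymethyl group stay as drawn, and all the change lies in the chain C6, N7, C4.

B: How high is the barrier to this opening?

A: No structure was relaxed in a solvent: each number there rests on single points at the gas-phase geometries and is set against the gas phase; energies are electronic, at B3LYP-D3(BJ)/def2-SVP, the barrier counted from the minimum at the reactant end of the path; 0.5 kcal/mol or less counts as about the same. In the calculation, the ring opening has a barrier of 24.2 kcal/mol in the gas phase.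

B: In the conductor-like model acetonitrile lowers the barrier by 2.0 kcal/mol and toluene lowers it by 0.9 kcal/mol.

A: In SMD acetonitrile lowers the barrier by 1.8 kcal/mol and toluene lowers it by 1.2 kcal/mol.

B: The conductor-like model and SMD lie within 0.5 kcal/mol of each other in the barrier, for each solvent.

A: Charges are IAO charges. The labelled atoms as drawn are the ring nitrogen N7, the methylene carbon C6 and the cyano-bearing carbon C4, and at them C4-C6 breaks and N7-C6 rises to a double bond.

B: The labelled atoms bear 0.14 e less charge, whatever its sign, at the transition state than at the reactant end of the path. Of every 100 steps computed alike whose labelled atoms bear over 0.10 e less charge, signs aside, at the transition state, acetonitrile in the conductor-like model lowers the barrier in 31, leaves it about the same in 35 and raises it in 34: this step is one of the 31 with the lower barrier; in SMD acetonitrile lowers this step's barrier. B3LYP-D3(BJ)/def2-SVP puts this step's gas-phase barrier too low: on the same geometries ωB97M-V/def2-TZVP gives 32.2 kcal/mol.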